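`CC(C)[C:7](C)=[C:4]=O.C[CH:6]=[O:5]`

We change one group and nothing else. On C7 of `CC(C)[C:7](C)=[C:4]=O` stands an isopropyl group, and on C7 of `CO[C:7](C)=[C:4]=O` a methoxy group stands in its place; the methyl group on C7 and the double bond to C4 are common to both. The partner in each case is the aldehyde `C[CH:6]=[O:5]`, with its carbon C6 and its oxygen O5. Let us put the two reactions on the board: `CC(C)[C:7](C)=[C:4]=O.C[CH:6]=[O:5]>>CC(C)[C@@:7]1(C)[C:4](=O)[O:5][C@@H:6]1C` for the isopropyl member and `CO[C:7](C)=[C:4]=O.C[CH:6]=[O:5]>>CO[C@@:7]1(C)[C:4](=O)[O:5][C@@H:6]1C` for the methoxy member.

Two bonds form, C7-C6 and C4-O5. C7-C4 drops to a single bond, and C6-O5 drops to a single bond. C7 gains a bond in this step, and the group we changed sits directly on it. C4, the other ketene carbon that gains a bond, is its neighbour. We leave three questions on the board. How high is the barrier with each group? How long are the two new bonds at each transition state? Where does each reaction end?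

Before we write down any energy, we agree that energies are given in electronic energy at ωB97M-V/def2-TZVP//B3LYP-D3(BJ)/def2-SVP in the gas phase, unless something else is named, and a barrier is counted from the separated molecules. In the calculation, going from the methoxy member to the isopropyl member raises the barrier in electronic energy above the separated molecules at ωB97M-V/def2-TZVP//B3LYP-D3(BJ)/def2-SVP in the gas phase by 10.3 kcal/mol, from 16.2 kcal/mol to 26.5 kcal/mol.

Now we look at each transition state, bond by bond. The group stands on C7. The next bond to ask about is C7-C6. In the optimised structures, C7-C6 at the transition state of the isopropyl member, 2.48 Å, is shorter than that bond at the transition state of the methoxy member, 2.56 Å. We also want to follow the bond orders, and the bond orders are of Wiberg's kind, in the IAO basis, at B3LYP-D3(BJ)/def2-SVP. On that measure, the share of its change in bond order that C7-C6 has made at the transition state of the methoxy member, 19%, is smaller than that at the transition state of the isopropyl member, 27%.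

Then we move one atom along, to C4. The bond to ask about now is C4-O5. The computed share here tells us that the share of its change in bond order that C4-O5 has made at the transition state of the isopropyl member, 48%, is larger than that at the transition state of the methoxy member, 38%. Its length goes on the board beside that: C4-O5 at the transition state of the isopropyl member, 1.70 Å, is shorter than that bond at the transition state of the methoxy member, 1.82 Å.

Inside the isopropyl member, which of the two new bonds has come further? The calculation finds that at the transition state of the isopropyl member, C4-O5 is further along than C7-C6. And where do the two saddle points stand on their paths? According to the calculation, the transition state is early in both members.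

That leaves the end of the step. Each product, `CC(C)[C@@]1(C)C(=O)O[C@@H]1C` and `CO[C@@]1(C)C(=O)O[C@@H]1C`, holds a four-membered ring. On the computed energies, the reaction energy in electronic energy between the separate, relaxed molecules of the two sides at ωB97M-V/def2-TZVP//B3LYP-D3(BJ)/def2-SVP in the gas phase for the methoxy member, -43.3 kcal/mol, is lower than that for the isopropyl member, -35.8 kcal/mol.

Does the barrier go along with the C4-O5 distance at the transition state in this pair?

In this pair the lower barrier in electronic energy above the separated molecules at ωB97M-V/def2-TZVP//B3LYP-D3(BJ)/def2-SVP in the gas phase goes with the longer C4-O5 distance at the transition state.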